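`C[C:4]#[C:8]C.Cl[B:6](Cl)[Cl:2]`

A methyl group sits on each alkyne carbon, C4 and C8, and three chlorines sit on the boron B6, one of them labelled Cl2: `C[C:4]#[C:8]C.Cl[B:6](Cl)[Cl:2]>>C/[C:4](=[C:8](\C)[Cl:2])[B:6](Cl)Cl`. As drawn, from left to right, this step is a haloboration of an alkyne, boron and the halogen adding to one side over four centres. The left-hand molecule is a chain of four carbons with its triple bond in the middle, and C4 and C8 carry no hydrogen. The alkyne reads alike from either end. The right-hand molecule is boron trichloride, with three chlorines on a boron and no formal charge. Between these two molecules, C4-B6 forms and C8-Cl2 forms, while B6-Cl2 breaks: Cl2 passes from B6 to C8. The triple bond C4-C8 of the alkyne is drawn as a double bond in the product. C4 then bears its methyl group and the boron, which holds two chlorines. C8 bears its methyl group and Cl2. All barriers rest on electronic energies from B3LYP-D3(BJ)/def2-SVP; barriers are heights above the separated molecules; the structures are the gas-phase ones throughout, and a solvent model is laid on them in single-point calculations. The barrier of this step is 8.2 kcal/mol in the gas phase, 2.8 kcal/mol in a conductor-like polarizable continuum model of acetonitrile; that makes a shift of -5.4 kcal/mol. Looking at all 56 counted steps of this class, eight of ten shifts lie from -5.6 kcal/mol to -1.0 kcal/mol, around a median of -3.3 kcal/mol; this step belongs to those counted and lies within that span. Should a further step of the class come up, the class's rule gives that step's barrier in the conductor-like model of acetonitrile as the one in the gas phase less 3.3 kcal/mol, the margin being 2.3 kcal/mol, the span's greatest distance from the median; what the margin covers is the shift's spread among the counted steps, not a model's error; the margin of this class is larger than half of its median shift (2.3 kcal/mol against 3.3 kcal/mol): in eight of ten counted steps the barrier shifts the same way, by -5.6 kcal/mol at one end and -1.0 kcal/mol at the other. On the present step 8.2 kcal/mol less 3.3 kcal/mol comes out at 4.9 kcal/mol, beside 2.8 kcal/mol computed in the conductor-like model of acetonitrile, so that 2.1 kcal/mol lies between the two, inside the margin; the barrier in the gas phase, left as it is, lies 5.4 kcal/mol from the value computed in the conductor-like model of acetonitrile.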